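Notes to self on the ring opening of `C[C@H:4]1[CH2:9][O:7][CH:1]=[N:3]1` to `C[C:4]([CH3:9])=[N:3][CH:1]=[O:7]`. The atoms in which the bonds change make a ring of six at the transition state: H4, C4, N3, C1, O7 and C9. Labelled, the step is `C[C@@H:4]1[N:3]=[CH:1][O:7][CH2:9]1>>C[C:4](=[N:3][CH:1]=[O:7])[CH3:9]`.

Reading the drawings. In the reactant, C4 is a ring carbon that bears a methyl group, the hydrogen H4, the nitrogen N3 and the ring methylene C9. C9 is bonded to O7, O7 to C1, and C1 is doubly bonded to N3. In the product the former H4 sits on C9, which makes C9 a methyl carbon. So C4-H4 breaks, C9-H4 forms and C9-O7 breaks, and the five-membered ring is opened. Around the rest of the loop the double bonds shift by one position: C4-N3 rises to a double bond, C1-N3 drops to a single bond, and O7-C1 rises to a double bond, giving a formyl group on nitrogen. C4 and C9 are direct neighbours, so the hydrogen changes between adjacent carbons.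

Questions for the saddle point: how stretched is each of the three sigma bonds there, and which of them has changed by the greater share?

Geometry: the calculation gives lengths of 1.53 Å for C9-H4 and 1.24 Å for C4-H4 and 2.40 Å for C9-O7 at the transition state. For reference, the calculation puts a C9-O7 distance of 1.46 Å in the reactant as the data set optimised it and a C4-H4 distance of 1.10 Å.

Before any bond orders, the bookkeeping: the charges are IAO charges and the bond orders are of Wiberg's kind, in the IAO basis, at B3LYP-D3(BJ)/def2-SVP on the data set's geometries. On the carbon-oxygen bond against the old bond to hydrogen, the bond order of C9-O7 at the transition state, 0.23, is smaller than that of C4-H4, 0.56. As shares of each bond's own change: C9-O7 stands at 76% of its change in bond order at the transition state, and C4-H4 stands at 40% of its change in bond order. For the new bond to hydrogen, C9-H4 stands at 34% of its change in bond order. Compared directly, C9-O7 is further along than C4-H4 at the transition state, and at the transition state, C9-H4 is less advanced than C9-O7.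

What about the pi part of the loop? The calculation finds O7-C1 with a bond order of 1.56 at the transition state and C1-N3 with a bond order of 1.37, next to C4-N3 with a bond order of 1.18.

Where does charge sit when the ring oxygen has come away from C9? The calculation gives O7 with a charge of -0.35 e in the reactant as the data set optimised it, against O7 with a charge of -0.49 e at the transition state. The hydrogen between the two carbons is H4 with a charge of 0.21 e.

Does the saddle point look like either side? As an average, on average the three forming and breaking bonds stand at 50% of their change in bond order, and this is a central transition state.

Now the energies, with the convention stated once: the level is B97-D3/def2-mSVP in the gas phase and the energies are given in electronic energy, unless something else is named; a barrier is counted from the reactant as the data set optimised it. The energies at B97-D3/def2-mSVP are those of the data set of Grambow, Pattanaik and Green; the set checked that the motion of the imaginary mode fits the bonds that change and reports no path followed down from the saddle point; bond orders, charges and any energy named at B3LYP-D3(BJ)/def2-SVP are ours, on the data set's geometries. How high is the climb? The calculation gives a barrier of 58.4 kcal/mol in electronic energy at B97-D3/def2-mSVP in the gas phase (above the reactant as the data set optimised it). How do the two sides compare? The calculation gives a reaction energy of -5.0 kcal/mol in electronic energy at B97-D3/def2-mSVP in the gas phase (between the two sides as the data set optimised them). For the way back, closing the ring again, it gives a reverse barrier of 63.4 kcal/mol in electronic energy at B97-D3/def2-mSVP in the gas phase (above the product as the data set optimised it).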